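What can be read off before any energy is known? In `CC[C@H:5]([CH2:9]C1CC1)[O:6][C:3](=[S:7])SC`, C5 carries an ethyl group and O6, and its neighbour C9 carries H9 and a cyclopropyl ring. O6 is joined to C3, which bears a methylthio group and the doubly bound S7. Drawn in full, with labels on the reacting atoms, the step is `CC[C@H:5]([CH2:9]C1CC1)[O:6][C:3](SC)=[S:7]>>CC/[CH:5]=[CH:9]/C1CC1.CS[C:3](=[O:6])[SH:7]`.

As drawn, from left to right, this step is a Chugaev elimination.

The drawing demands this much: H9-S7 forms, while H9-C9 and C5-O6 break. In the same step C9-C5 rises to a double bond, O6-C3 rises to a double bond and C3-S7 drops to a single bond. H9, C9, C5, O6, C3 and S7 form a ring of six atoms at the transition state.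

What would one expect such a ring to cost, from the structures alone? The forecaster pictured S7 as an internal base picking up H9 in one concerted event. The forecaster reasoned that this transfer would be costly because H9-C9 would have to be substantially broken in a bent ring. It reasoned that the ethyl-bearing C5 and the cyclopropyl ring on C9 should lower the cost slightly. And what of the far end of the step? The forecaster reasoned that a carbonyl, a sulfur-hydrogen bond and a conjugated alkene would outweigh the lost carbon-hydrogen and carbon-oxygen bonds. It concluded that the step should run moderately downhill.

Before any number can answer, it needs a convention. Unless something else is named, an energy here is an electronic energy at ωB97M-V/def2-TZVP on geometries from B3LYP-D3(BJ)/def2-SVP in the gas phase and a barrier is counted from the reactant at its lowest located minimum. So how high is the climb? The calculation gives a 42.6 kcal/mol barrier at ωB97M-V/def2-TZVP//B3LYP-D3(BJ)/def2-SVP in the gas phase, in electronic energy, above the reactant at its lowest located minimum. The blind forecast of 35.0 kcal/mol for the barrier in electronic energy above the reactant at its lowest located minimum at ωB97M-V/def2-TZVP//B3LYP-D3(BJ)/def2-SVP in the gas phase lies 7.6 kcal/mol under the calculated value.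

A sceptic asks next where that count begins. The path has a minimum of its own at its reactant end, and that is a starting point too. Counted from there, the step shows a 39.6 kcal/mol barrier at ωB97M-V/def2-TZVP//B3LYP-D3(BJ)/def2-SVP in the gas phase, in electronic energy, above the minimum at the reactant end of the path.

Next, how much of the number belongs to the level? Keep the geometries and change the level alone: on the geometries optimised at B3LYP-D3(BJ)/def2-SVP, the saddle point's and those of the minima on both sides, the barrier in electronic energy above the reactant at its lowest located minimum in the gas phase comes to 37.0 kcal/mol at B3LYP-D3(BJ)/def2-SVP, 46.2 kcal/mol at M06-2X/6-31G(d), 43.1 kcal/mol at ωB97X-D/def2-SVP, 41.1 kcal/mol at ωB97X-D/def2-TZVP and 42.6 kcal/mol at ωB97M-V/def2-TZVP. The distance of each from the level that made those geometries needs stating too. With B3LYP-D3(BJ)/def2-SVP as the reference, M06-2X/6-31G(d)//B3LYP-D3(BJ)/def2-SVP gives a barrier, counted from the reactant at its lowest located minimum, that is 9.2 kcal/mol higher, in electronic energy in the gas phase. Then, with B3LYP-D3(BJ)/def2-SVP as the reference, ωB97X-D/def2-SVP//B3LYP-D3(BJ)/def2-SVP gives a barrier, counted from the reactant at its lowest located minimum, that is 6.1 kcal/mol higher, in electronic energy in the gas phase. Finally, with B3LYP-D3(BJ)/def2-SVP as the reference, ωB97X-D/def2-TZVP//B3LYP-D3(BJ)/def2-SVP gives a barrier, counted from the reactant at its lowest located minimum, that is 4.1 kcal/mol higher, in electronic energy in the gas phase.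

One question about the barrier remains: what happens when a continuum surrounds the molecule? Four models answer it. At B3LYP-D3(BJ)/def2-SVP, in electronic energy, a conductor-like polarizable continuum model of toluene in place of the gas phase lowers the barrier, counted from the reactant at its lowest located minimum, by 1.4 kcal/mol. Likewise, at B3LYP-D3(BJ)/def2-SVP, in electronic energy, the SMD (solvation model based on density) continuum model of toluene in place of the gas phase lowers the barrier, counted from the reactant at its lowest located minimum, by 1.1 kcal/mol. Next, at B3LYP-D3(BJ)/def2-SVP, in electronic energy, a conductor-like polarizable continuum model of acetonitrile in place of the gas phase lowers the barrier, counted from the reactant at its lowest located minimum, by 2.7 kcal/mol. Again, at B3LYP-D3(BJ)/def2-SVP, in electronic energy, the SMD (solvation model based on density) continuum model of acetonitrile in place of the gas phase lowers the barrier, counted from the reactant at its lowest located minimum, by 2.4 kcal/mol.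

Where does the step lead? The path ends with a 5.5 kcal/mol reaction energy at ωB97M-V/def2-TZVP//B3LYP-D3(BJ)/def2-SVP in the gas phase, in electronic energy, between the minima at the two ends of the path. It also carries a 4.2 kcal/mol reaction energy at B3LYP-D3(BJ)/def2-SVP in the gas phase, in electronic energy, between the minima at the two ends of the path. The step has a 13.5 kcal/mol reaction energy at ωB97M-V/def2-TZVP//B3LYP-D3(BJ)/def2-SVP in the gas phase, in electronic energy, between the separate, relaxed molecules of the two sides. The blind forecast of -9.0 kcal/mol for the reaction energy in electronic energy between the separate, relaxed molecules of the two sides at ωB97M-V/def2-TZVP//B3LYP-D3(BJ)/def2-SVP in the gas phase lies 22.5 kcal/mol under the calculated value.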